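Start with what is drawn. The reactant `N[c:3]1[nH][n:5][cH:1][n:7]1` is a five-membered ring holding three nitrogens and two carbons. C3 carries an amino group outside the ring and sits between N7 and the ring nitrogen that bears a hydrogen. C1 carries the hydrogen H1 and sits between N5 and N7. The product `N[C+:3](N[N+:5]#[C-:1])[NH-:7]` is an open chain. In it C1 has kept only N5 as a neighbour and is drawn with a negative formal charge, while N5 is drawn positive and triply bonded to it. N7 now holds the former H1 and remains attached to C3, which still has its amino group.

So the bookkeeping is short. The ring bond N7-C1 breaks. The bond C1-H1 breaks. The bond N7-H1 forms. The three atoms C1, H1 and N7 make up a ring of three atoms at the transition state, with the hydrogen crossing the very bond that opens.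

What would one expect from the structures alone? The forecaster reasoned that the step destroys a stabilised ring and a strong ring bond. It reasoned that the amino group on C3 would help only slightly. The forecaster judged that a hydrogen shift through a tight three-atom arrangement should add to the cost, so it expected a very high barrier. On the sequence, the forecaster argued that the hydrogen would have to loosen from C1 before N7 could take it up. The forecaster thought that so costly a step should have a late transition state. It reasoned that hydrogen shift and ring opening would be coupled through the same three atoms, so the path should run in one stage.

Now the walk along the path, with two conventions beforehand. On energies, barriers are counted from the minimum at the reactant end of the path; unless something else is named they are given in electronic energy, in the gas phase, at B3LYP-D3(BJ)/def2-SVP. On bonding, the bond orders are of Wiberg's kind, in the IAO basis.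

The place to look at is the top of the hill, where the question is how the hydrogen stands between C1 and N7 and how wide the ring bond has opened. The calculation finds that 36% into the stretch of the path in which the bonds change, the electronic energy at B3LYP-D3(BJ)/def2-SVP in the gas phase stands at 93.7 kcal/mol above the minimum at the reactant end of the path; N7-H1 is 1.42 Å long (bond order 0.22), C1-H1 is 1.15 Å long (0.68), N7-C1 is 1.95 Å long (0.78). This is the saddle point itself: the transition state comes at 36% of the stretch of the path in which the bonds change. On its position, the blind forecast that the transition state would be late does not hold: judged by how far the bond changes have come, the transition state is early. For two of the three bonds a comparison can be made there: N7-C1 is further along than N7-H1 at the transition state.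

How high is the hill? The calculation gives a 93.7 kcal/mol barrier in electronic energy above the minimum at the reactant end of the path at B3LYP-D3(BJ)/def2-SVP in the gas phase. A single-point check on the same geometry gives a 96.5 kcal/mol barrier in electronic energy above the minimum at the reactant end of the path at ωB97M-V/def2-TZVP//B3LYP-D3(BJ)/def2-SVP in the gas phase. Set against that, the blind forecast of 85.0 kcal/mol for the barrier in electronic energy above the minimum at the reactant end of the path at B3LYP-D3(BJ)/def2-SVP in the gas phase came out 8.7 kcal/mol too low.

Do the bonds change one by one? As for the carbon-hydrogen and nitrogen-hydrogen bonds, the blind forecast that C1-H1 would change before N7-H1 along the path stays open: the calculation does not settle it. As for the number of stages, the forecast that the path would run in one stage holds: along the path the bonds change in one stage.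

What remains is the product end, where one looks for the distance of C1 from both N7 and H1, and for the energy of the open chain. According to the calculation, 99% into the stretch of the path in which the bonds change, the electronic energy at B3LYP-D3(BJ)/def2-SVP in the gas phase stands at 57.4 kcal/mol above the minimum at the reactant end of the path; N7-H1 is 1.03 Å long (bond order 0.86), C1-H1 is 1.97 Å long (0.06), N7-C1 is 2.76 Å long (0.08).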